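How high is the barrier of this step, when one and the same saddle point seems to come with several different numbers?

Let us begin with the drawing, because every number belongs to these atoms: `O=[C:7]=[C:4](F)F.COC(=O)[C:5]#[C:8]C(C)(C)C>>COC(=O)[C:5]1=[C:8](C(C)(C)C)[C:7](=O)[C:4]1(F)F`. In the left-hand molecule, C4 carries two fluorine atoms and is double-bonded to C7, and C7 carries the oxygen. In the other molecule, C5 and C8 are joined by a triple bond. C5 carries the ester group, and C8 carries the tert-butyl group. Now look at the right-hand side. Two bonds form, C4-C5 and C7-C8. C4-C7 drops to a single bond, and C5 and C8 are drawn with a double bond between them. The product holds a four-membered ring.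

The step drawn here, read from left to right, is a [2+2] cycloaddition of a ketene with an alkyne to a cyclobutenone.

So your question can be split in two. How high is the saddle point above the starting molecules in the plainest kind of energy? And what becomes of that height as each further term comes in?

Before any number, one convention: the setting, unless another is named: electronic energy, ωB97M-V/def2-TZVP//B3LYP-D3(BJ)/def2-SVP, the gas phase, with a barrier measured from the separated molecules. The calculation gives this step a 7.2 kcal/mol barrier above the separated molecules, in electronic energy at ωB97M-V/def2-TZVP//B3LYP-D3(BJ)/def2-SVP in the gas phase. That is our starting value, and from here we take one kind of energy at a time.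

With zero-point energy included, the step has a 7.7 kcal/mol barrier above the separated molecules, in electronic energy with zero-point energy at ωB97M-V/def2-TZVP//B3LYP-D3(BJ)/def2-SVP in the gas phase. Next comes enthalpy, and the barrier, counted from the separated molecules, moves by 0.2 kcal/mol when enthalpy takes the place of electronic energy at B3LYP-D3(BJ)/def2-SVP in the gas phase: the two values count as about the same.

Now we turn to free energy, taken at a pressure of one atmosphere. Here the step has a 20.6 kcal/mol barrier above the separated molecules, in free energy (harmonic, 1 atm) at ωB97M-V/def2-TZVP//B3LYP-D3(BJ)/def2-SVP in the gas phase. Seen as a shift, the barrier, counted from the separated molecules, rises by 13.4 kcal/mol when free energy (harmonic, 1 atm) takes the place of electronic energy at B3LYP-D3(BJ)/def2-SVP in the gas phase. What about the treatment of the low modes? With that treatment changed, the step has a 21.4 kcal/mol barrier above the separated molecules, in free energy (low modes after Grimme, 1 atm) at ωB97M-V/def2-TZVP//B3LYP-D3(BJ)/def2-SVP in the gas phase.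

One choice remains. The standard state names the reference concentration at which each species is counted, and for a dissolved molecule that reference is a fixed molar concentration. On that scale, the step has an 18.7 kcal/mol barrier above the separated molecules, in free energy (harmonic, 1 M) at ωB97M-V/def2-TZVP//B3LYP-D3(BJ)/def2-SVP in the gas phase. Combined with the Grimme treatment, the same scale gives a 19.5 kcal/mol barrier above the separated molecules, in free energy (low modes after Grimme, 1 M) at ωB97M-V/def2-TZVP//B3LYP-D3(BJ)/def2-SVP in the gas phase.

And where does the step lead? The step has a reaction energy of -67.5 kcal/mol between the minima at the two ends of the path, in electronic energy at B3LYP-D3(BJ)/def2-SVP in the gas phase. It also has a reaction energy of -69.9 kcal/mol between the minima at the two ends of the path, in electronic energy at ωB97M-V/def2-TZVP//B3LYP-D3(BJ)/def2-SVP in the gas phase.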